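Student: In what sequence do the bonds change when `C=CCOC(C)C(N)=O` falls apart into `C=C/C=[O+]\[CH-]C` and `NC=O`, and how high is the climb?

Let us start with what the drawing shows: `C=C[CH2:9][O:3][CH:6](C)[C:2](N)=O>>C=C/[CH:9]=[O+:3]\[CH-:6]C.N[CH:2]=O`. O3 is an ether oxygen that sits between two carbons. On one side is C9, a methylene carbon that bears H9 and is joined to a vinyl group. On the other side is C6, which carries a methyl group and the amide carbon C2. C2 itself holds an amino group and a carbonyl oxygen. In the products the former H9 stands on C2, and C2 is no longer joined to C6. Read as bonds: C9-H9 breaks, C6-C2 breaks, and C2-H9 forms. The piece that keeps O3 is drawn with a positive formal charge on O3 and a negative one on C6.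

Before any number, here is what one would expect from the structures alone. The forecaster reasoned that negative charge must reach C2 before the bond to C6 is ready to let go. It therefore expected C9-H9 to stretch first and C2-H9 to change after it. The carbon-carbon cleavage should then trail in a second phase, so that the path would run in two stages through one saddle point. The forecaster argued that the charge-separated product has nothing around it to steady it, so that the reaction should be strongly uphill and the transition state should be late. The forecaster thought that the amide carbon would take up the hydrogen poorly and that the products would lie high, so that the barrier should be very large.

Now we walk the path from the reactant end. Two conventions come before the numbers. On energies, barriers are counted from the minimum at the reactant end of the path; unless something else is named they are given in electronic energy, in the gas phase, at B3LYP-D3(BJ)/def2-SVP. On bonding, the bond orders are of Wiberg's kind, in the IAO basis.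

At an opening point, look at where H9 stands between C9 and C2, and at the length of the bond from C6 to C2: 23% into the stretch of the path in which the bonds change, the electronic energy at B3LYP-D3(BJ)/def2-SVP in the gas phase stands at 40.9 kcal/mol above the minimum at the reactant end of the path; C2-H9 is 1.89 Å long (bond order 0.07), C6-C2 is 1.94 Å long (0.72), C9-H9 is 1.13 Å long (0.85).

Next, ask where each of the two bonds to H9 reaches its midpoint. In the calculation, C9-H9 is half changed at 45% of the stretch of the path in which the bonds change, and C2-H9 is half changed at 45% of that stretch. For the carbon-carbon bond, C6-C2 is half changed at 47% of that stretch. Now the sequence. The blind forecast that C9-H9 would change before C2-H9 along the path does not hold: along the path C9-H9 and C2-H9 change together. The forecast that the path would run in two stages does not hold: the path runs in one stage.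

Where is the top of the hill? On the same scale, the transition state lies at 56% of the stretch of the path in which the bonds change. As to its position, the blind forecast that the transition state would be late holds: judged by how far the bond changes have come, the transition state is late.

How high is that top? The path's own level yields a barrier of 71.7 kcal/mol in electronic energy above the minimum at the reactant end of the path at B3LYP-D3(BJ)/def2-SVP in the gas phase. A single-point energy on the same geometries comes out as a barrier of 82.7 kcal/mol in electronic energy above the minimum at the reactant end of the path at ωB97M-V/def2-TZVP//B3LYP-D3(BJ)/def2-SVP in the gas phase. Concerning the height, the blind forecast of 55.0 kcal/mol for the barrier in electronic energy above the minimum at the reactant end of the path at B3LYP-D3(BJ)/def2-SVP in the gas phase came out 16.7 kcal/mol too low.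

Finally, look at the far end of the stretch, where the question is how the former H9 is held by C2 and what distance separates C6 from C2: 100% into the stretch of the path in which the bonds change, the electronic energy at B3LYP-D3(BJ)/def2-SVP in the gas phase stands at 64.0 kcal/mol above the minimum at the reactant end of the path; C2-H9 is 1.12 Å long (bond order 0.85), C6-C2 is 2.51 Å long (0.08), C9-H9 is 2.08 Å long (0.05).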